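I have this ring that gives off carbon dioxide: how does it come apart?

Let us start at the reactant end, with the ring still whole, and write the step out: `N#CC[n:5]1[n:2][c:4](-c2ccccc2)[o:7][c:6]1=O>>N#CC[N-:5][N+:2]#[C:4]c1ccccc1.O=[C:6]=[O:7]`.

The step drawn here, read from left to right, is a loss of carbon dioxide from a 1,3,4-oxadiazol-2(3H)-one to a nitrile imine.

Read the left side atom by atom. The ring has five members: N5, N2, C4, O7 and C6. N5 carries the cyanomethyl group, C4 carries the phenyl ring, and C6 carries a carbonyl oxygen outside the ring. Keep those labels at hand: the path is told through them.

Now read the right side. Two products stand there. One is carbon dioxide, built from C6, O7 and the carbonyl oxygen. The other is an open chain that holds N5, N2 and C4, with a negative charge on N5, a positive charge on N2 and a triple bond between N2 and C4. N2-N5 is drawn as a single bond on both sides. To get from left to right, two ring bonds must break: C4-O7 and N5-C6. C6-O7 rises to a double bond in the carbon dioxide. O7 stays with C6, and N5, N2 and C4 stay with one another.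

Before we walk the path, a word on the numbers: what follows is electronic energy at B3LYP-D3(BJ)/def2-SVP in the gas phase wherever nothing else is named, with each barrier counted from the minimum at the reactant end of the path. Also, the bond orders are of Wiberg's kind, in the IAO basis.

Take the two bonds that break, C4-O7 and N5-C6. At 3% of the stretch of the path in which the bonds change the electronic energy at B3LYP-D3(BJ)/def2-SVP in the gas phase is 14.6 kcal/mol above the minimum at the reactant end of the path, with C4-O7 at 1.52 Å (bond order 0.93), N5-C6 at 1.39 Å (1.08).

Where does the transition state lie? The transition state comes at 56% of the stretch of the path in which the bonds change.

And how far have the two breaking bonds come there? The two breaking bonds have made 69% of their change in bond order at the transition state, on average: by that measure (under 40% early, over 60% late) it is late; where it lies on the way, in per cent of the stretch, is another measure.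

To get across, the reaction has to pass a barrier in electronic energy above the minimum at the reactant end of the path at B3LYP-D3(BJ)/def2-SVP in the gas phase that comes to 51.8 kcal/mol, and beside it stands a barrier in electronic energy above the minimum at the reactant end of the path at ωB97M-V/def2-TZVP//B3LYP-D3(BJ)/def2-SVP in the gas phase that comes to 56.8 kcal/mol.

Do C4-O7 and N5-C6 change together or one after the other? Along the path C4-O7 changes before N5-C6.

At which points of the stretch are they half changed? C4-O7 is half changed at 28% of the stretch of the path in which the bonds change, and N5-C6 is half changed at 57% of that stretch.

Beyond the saddle point, return to C4-O7 and N5-C6. At 76% of the stretch of the path in which the bonds change the electronic energy at B3LYP-D3(BJ)/def2-SVP in the gas phase is 49.7 kcal/mol above the minimum at the reactant end of the path, with C4-O7 at 2.69 Å (bond order 0.03), N5-C6 at 1.94 Å (0.33).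

The point at 76% of that stretch is not the path's end: its energy stands 11.6 kcal/mol above the minimum at the product end of the path.

The step carries a reaction energy in electronic energy between the minima at the two ends of the path at B3LYP-D3(BJ)/def2-SVP in the gas phase that comes to 38.1 kcal/mol.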